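Look at the two molecules with me, and start with what hangs on the reacting atoms. The first partner is `COc1ccc([CH:8]=[N+:1]=[N-:7])cc1`. Its carbon C8 carries one hydrogen and a benzene ring that bears a methoxy group at the position opposite. C8 is drawn with a double bond to N1, which has a formal positive charge, and N1 is drawn with a double bond to the terminal N7, which has a formal negative charge. The second partner is `Cl[C:5]#[CH:9]`. It is an alkyne with two unlike ends: C5 carries chlorine, C9 carries hydrogen.

What comes out? The product is `COc1ccc([C@@H:8]2[N:1]=[N:7][C:5](Cl)=[CH:9]2)cc1`, and the whole change reads `COc1ccc([CH:8]=[N+:1]=[N-:7])cc1.Cl[C:5]#[CH:9]>>COc1ccc([C@@H:8]2[N:1]=[N:7][C:5](Cl)=[CH:9]2)cc1`. Two bonds form. C8-C9 forms between the carbon end of the first partner and the hydrogen-bearing end of the alkyne. N7-C5 forms between the terminal nitrogen and the chlorine-bearing carbon. C8-N1 drops to a single bond, and the triple bond C9-C5 becomes the ring's carbon-carbon double bond. The formal charges on N1 and N7 are gone in the product as drawn. Count the new ring in the drawn product: C8, N1, N7, C5 and C9, five atoms, with the aryl group on C8 and chlorine on C5.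

Now the open questions. How long are the two new bonds at stations along the path, and what are their bond orders there? Where on the path does the transition state lie? How high is the climb?

You need two conventions to follow the walk from the reactant end to the product end. On bonding, bond orders are Wiberg bond orders in the IAO basis and charges are IAO charges. On energies, unless something else is named, an energy here is an electronic energy at B3LYP-D3(BJ)/def2-SVP in the gas phase, and a barrier is counted from the complex of the two partners.

At the first station, look at the two gaps that have to close, carbon to carbon and nitrogen to carbon. The calculation finds that at 25% of the stretch of the path in which the bonds change the electronic energy at B3LYP-D3(BJ)/def2-SVP in the gas phase is 16.4 kcal/mol above the complex of the two partners, with C8-C9 at 2.32 Å (bond order 0.23), N7-C5 at 2.37 Å (0.19).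

Where is the top of the hill? In the computed path the transition state comes at 29% of the stretch of the path in which the bonds change. Judged by how far the bond changes have come, the transition state is early. Is there any pause on the way across? The path runs in one stage.

What about the pace of each new bond? For the carbon-carbon contact, C8-C9 is half changed at 45% of the stretch of the path in which the bonds change. For the nitrogen-carbon contact, N7-C5 is half changed at 54% of that stretch.

Move on toward the product end and look at the same two distances again, and at where the energy now stands relative to the complex. Here at 77% of the stretch of the path in which the bonds change the electronic energy at B3LYP-D3(BJ)/def2-SVP in the gas phase is 20.0 kcal/mol below the complex of the two partners, with C8-C9 at 1.73 Å (bond order 0.88), N7-C5 at 1.82 Å (0.77).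

That leaves the height of the climb itself. The path's own saddle point stands for a 16.6 kcal/mol barrier in electronic energy above the complex of the two partners at B3LYP-D3(BJ)/def2-SVP in the gas phase. On the same geometries, a second treatment of the energy gives an 18.5 kcal/mol barrier in electronic energy above the complex of the two partners at ωB97M-V/def2-TZVP//B3LYP-D3(BJ)/def2-SVP in the gas phase.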